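`CN(C)C(=O)c1cccc([C:2]2=[CH:3][C:9](=[O:1])[C:10](=[O:6])[O:7]2)c1`

Take the bonds O7-C10 and C10-C9 and find them in the reaction as drawn: `CN(C)C(=O)c1cccc([C:2]2=[CH:3][C:9](=[O:1])[C:10](=[O:6])[O:7]2)c1>>CN(C)C(=O)c1cccc([C:2]([CH:3]=[C:9]=[O:1])=[O:7])c1.[C-:10]#[O+:6]`. As drawn, from left to right, this step is a loss of carbon monoxide from a furan-2,3-dione to an alpha-oxoketene.

Both of these bonds break, and no two atoms that stand apart in the reactant end up bonded to each other. So what are you looking at in the reactant? Its five-membered ring runs C2, C3, C9, C10, O7 and back to C2. O7 is the one ring oxygen, bonded to C2 and C10. C2 and C3 share the carbon-carbon double bond of the ring, and C3 bears one hydrogen. C9 and C10 are neighbours, and each carries an oxygen outside the ring by a double bond: O1 on C9, O6 on C10. What sits on C2 beyond the ring? A benzene ring, and on that benzene ring, meta to C2, a dimethylamide group. Neither of these two groups holds a labelled atom, and both stand unchanged on the two sides of the arrow.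

What becomes of the atoms at the broken bonds? C10 departs with O6 and nothing else, as the carbon monoxide on the right, with C10-O6 drawn as a triple bond. O7 stays on C2, and O7-C2 rises to a double bond: C2 is now a ketone carbon, still bearing the benzene ring. C3-C2 drops to a single bond and C9-C3 rises to a double bond: C3 keeps its hydrogen, and C9, with O1 still doubly bonded, is the ketene carbon.

Counted from the reactant at its lowest located minimum: electronic energies, gas phase, geometries from B3LYP-D3(BJ)/def2-SVP throughout. At B3LYP/def2-SVP this step's barrier is 28.5 kcal/mol, at B3LYP-D3(BJ)/def2-SVP 28.2 kcal/mol: a move by -0.3 kcal/mol. Among the 219 steps of its class computed alike the median move is -0.5 kcal/mol; between -1.0 kcal/mol and -0.2 kcal/mol lie eight of ten: this step lies inside that span. The class's median move, -0.5 kcal/mol, is small: what counts on a next step of this class computed alike is the allowance: the barrier at B3LYP/def2-SVP with the median added came within 0.5 kcal/mol of the barrier at B3LYP-D3(BJ)/def2-SVP in eight of ten or more of these steps. On this step itself 28.5 kcal/mol with the median added gives 28.0 kcal/mol, 0.2 kcal/mol from the 28.2 kcal/mol at B3LYP-D3(BJ)/def2-SVP: within that allowance.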